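Let us put the reactant on the board, `C#[C:9][CH2:4][C:6](=O)[NH2:2]`, and beside it the two products, `O=[C:6]=[CH2:4]` and `C#[C:9][NH2:2]`. The forecaster's first thought, on seeing these drawings, was that a nitrogen would have to hop across the carbon skeleton inside a small ring of reacting atoms.

What we can read off the drawings ourselves is this. In the reactant N2 is bonded to C6, C6 to C4, and C4 to C9. In the products N2 sits on C9, and C4 and C6 belong to the other molecule. So N2-C9 forms, C4-C9 breaks and C6-N2 breaks, and the four atoms C4, C6, N2 and C9 make up a ring of four at the saddle point.

Now the reasoning of the forecast. The forecaster reasoned that a four-centre rearrangement of this kind suffers from poor orbital alignment. It reasoned that the nitrogen lone pair would have to reach a carbon of the triple bond from an awkward direction. The forecaster thought that the carbonyl oxygen would give only limited help, and that the stabilisation of the amide group would have to be paid for when its carbon-nitrogen bond is cleaved. The forecaster therefore expected a very high barrier, above the cost of ordinary sigmatropic shifts. The forecaster judged the two products to be reactive molecules and the amide a stable one, so it expected a costly step with a late transition state. From that the forecaster inferred that C4-C9 should be stretched well beyond a single bond. It expected N2-C9 to stand only moderately beyond the length of a finished carbon-nitrogen bond.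

We turn to the calculation, beginning with the geometry of the four-membered ring. The saddle point shows lengths of 1.47 Å for N2-C9 and 1.60 Å for C4-C9 and 2.15 Å for C6-N2 at the transition state. To ask how much bonding goes with those distances we need a convention: bond orders are Wiberg bond orders in the IAO basis and charges are IAO charges, at B3LYP-D3(BJ)/def2-SVP on the data set's geometries. On the forming bond, N2-C9 stands at 78% of its change in bond order at the transition state. On the two breaking bonds, C4-C9 stands at 25% of its change in bond order, and C6-N2 stands at 72% of its change in bond order. Comparing the two breaking bonds directly, the bond order of C6-N2 at the transition state, 0.30, is smaller than that of C4-C9, 0.79. Averaged over the ring, the three forming and breaking bonds have made 58% of their change in bond order on average at the transition state.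

Then the energies, and for these we fix our terms: barriers are counted from the reactant as the data set optimised it on its own; unless something else is named they are given in electronic energy, in the gas phase, at B3LYP-D3/TZVP. The saddle point and the energies, at B3LYP-D3/TZVP, come from the RGD1 data set, which assigned the saddle point to this reaction with a trained classifier and reports no path followed from it at a DFT level; ours, on the data set's geometries, are the bond orders and charges, at B3LYP-D3(BJ)/def2-SVP. For the forward step the calculation gives a barrier of 87.7 kcal/mol in electronic energy at B3LYP-D3/TZVP in the gas phase (above the reactant as the data set optimised it on its own). Between the two sides of the equation it gives a reaction energy of 43.4 kcal/mol in electronic energy at B3LYP-D3/TZVP in the gas phase (between the molecules of the two sides, each as the data set optimised it on its own). For the way back it gives a reverse barrier in electronic energy at B3LYP-D3/TZVP in the gas phase (above the separate products, each as the data set optimised it on its own) that comes to 44.3 kcal/mol.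

Now we go down the board item by item. On the barrier: the blind forecast of 70.0 kcal/mol for the barrier in electronic energy at B3LYP-D3/TZVP in the gas phase (above the reactant as the data set optimised it on its own) came out 17.7 kcal/mol too low. On the character of the saddle point: the blind forecast that the transition state would be late does not hold: this is a central transition state. On the new bond to nitrogen: the blind forecast of 1.90 Å for N2-C9 at the transition state came out 0.43 Å too long. On the carbon-carbon bond: the forecast of 2.10 Å for C4-C9 came out 0.50 Å too long.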